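State, for the reaction drawn below, which bonds change along the path from the reactant end to the product end, where the transition state lies and how high the barrier is.

The reaction as drawn is `C[C:1](=[CH2:4])[C:8](c1ccco1)=[N+:3]=[N-:5]>>C[C:1]1=[C:8](c2ccco2)[N:3]=[N:5][CH2:4]1`.

Start with the groups on the reacting atoms. C8 bears the furan ring and the diazo group, whose inner nitrogen N3 is joined to C8 and whose outer nitrogen N5 is the terminal atom. C8 is also bonded to C1, and C1 carries a methyl group and a double bond to the methylene carbon C4. The open chain thus runs C4, C1, C8, N3, N5, with a carbon at one terminus and a nitrogen at the other. The furan ring and the methyl group stand outside this chain. The drawn product holds a five-membered ring with two adjacent nitrogen atoms in it.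

One bond forms as drawn, C4-N5, and it joins the two termini of the chain, so the ring closes. No bond breaks as drawn. C1-C8 rises to a double bond. C4-C1 drops to a single bond, and so does C8-N3. In the product C8 still bears the furan ring, C1 still bears the methyl group, and C4 is a ring methylene group bonded to N5. The formal charges on N3 and N5 in the reactant are gone in the product, which is drawn neutral at every atom.

The step drawn here, read from left to right, is a 1,5-electrocyclisation of a vinyldiazo compound to a 3H-pyrazole.

As to conventions, the level here is B3LYP-D3(BJ)/def2-SVP in the gas phase and the kind of energy electronic energy, save where another is named; a barrier is measured from the minimum at the reactant end of the path. Charges are IAO charges and bond orders are Wiberg bond orders in the IAO basis.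

The atoms to look at along the path are C4 and N5. At 25% of the stretch of the path in which the bonds change the electronic energy at B3LYP-D3(BJ)/def2-SVP in the gas phase is 20.0 kcal/mol above the minimum at the reactant end of the path, with C4-N5 at 2.37 Å (bond order 0.26).

Where does the transition state lie on this stretch? The transition state comes at 39% of the stretch of the path in which the bonds change. How far has the forming bond come there? Early or late is judged here by the bond order: the forming bond has come 37% of its way at the transition state (early under 40%, late over 60%), which makes it early; the place on the way, in per cent of the stretch, is a second measure. And where does C4-N5 reach the middle of its change? C4-N5 reaches half of its change at 48% of the stretch of the path in which the bonds change. Along the path the bonds change in one stage.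

How high is the barrier? The calculation gives a 21.8 kcal/mol barrier at B3LYP-D3(BJ)/def2-SVP in the gas phase, in electronic energy, above the minimum at the reactant end of the path. Beside it stands a 24.2 kcal/mol barrier at ωB97M-V/def2-TZVP//B3LYP-D3(BJ)/def2-SVP in the gas phase, in electronic energy, above the minimum at the reactant end of the path.

C4 and N5 are again the atoms to look at: at 99% of the stretch of the path in which the bonds change the electronic energy at B3LYP-D3(BJ)/def2-SVP in the gas phase is 7.7 kcal/mol below the minimum at the reactant end of the path, with C4-N5 at 1.58 Å (bond order 0.96). From the point at 99% of that stretch the energy has 5.9 kcal/mol yet to fall to the minimum at the product end of the path. The whole step carries a -13.6 kcal/mol reaction energy at B3LYP-D3(BJ)/def2-SVP in the gas phase, in electronic energy, between the minima at the two ends of the path.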